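`C[C:1]#[N+:9][N-:3][C:8](C(F)F)=[CH2:4]`

C1-C4 is the one bond that has to be made in `C[C:1]#[N+:9][N-:3][C:8](C(F)F)=[CH2:4]>>C[C:1]1=[N:9][N:3]=[C:8](C(F)F)[CH2:4]1`, and no bond has to be broken. As drawn, from left to right, this step is a 1,5-electrocyclisation of an N-vinyl nitrile imine. The reactant `[CH2:4]=[C:8]([N-:3][N+:9]#[C:1]C)C(F)F` is an open chain carrying formal charges: N9 bears the positive charge and N3, its neighbour, the negative one. C1 stands at one end of the chain, triple-bonded to N9 and bearing a methyl group. C8, bonded to N3, bears a difluoromethyl group and is double-bonded to C4, a methylene end. The product `C[C:1]1=[N:9][N:3]=[C:8](C(F)F)[CH2:4]1` is a neutral five-membered ring in which the two nitrogens stand adjacent and the methylene carbon lies between the two ring carbons that bear substituents. The C1-N9 bond, triple in the reactant, is double in the product. C8-C4 drops to a single bond, and N3-C8 rises to a double bond. Each reaction energy is taken between the reactant and the product, each at its lowest located minimum; the comparison is of electronic energies in the gas phase; the geometries come from B3LYP-D3(BJ)/def2-SVP and stay the same at both levels. This step's reaction energy reads -43.4 kcal/mol at M06-2X/def2-TZVP and -49.6 kcal/mol at ωB97M-V/def2-TZVP: a shift of -6.2 kcal/mol. For this class (133 counted steps), the median shift is -5.8 kcal/mol, with eight of ten between -6.5 kcal/mol and -5.1 kcal/mol; among those counted, this step lies inside that span. For a further step of this class, its reaction energy at M06-2X/def2-TZVP less 5.8 kcal/mol stands for the one at ωB97M-V/def2-TZVP, allowing 0.7 kcal/mol (how far the span above reaches from its median); the margin is on the shift between the two levels alone, not on how accurate either level is. Worked on this step, -43.4 kcal/mol less 5.8 kcal/mol makes -49.2 kcal/mol; the value computed at ωB97M-V/def2-TZVP is -49.6 kcal/mol; the difference, 0.4 kcal/mol, is inside the margin.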